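`Fc1ccc([C:7](=[O:2])/[CH:3]=[CH:1]\[O:9][SiH3:5])cc1`

O2-Si5 has to form and O9-Si5 has to break in the reaction `Fc1ccc([C:7](=[O:2])/[CH:3]=[CH:1]\[O:9][SiH3:5])cc1>>Fc1ccc(/[C:7]([O:2][SiH3:5])=[CH:3]/[CH:1]=[O:9])cc1`. The step drawn here, read from left to right, is a 1,5-shift of a silyl group between the two oxygens of a silyl enol ether of a 1,3-dicarbonyl compound. In the reactant the silyl group is bonded through Si5 to O9, and O9 is bonded to C1. C1 is joined by a double bond to C3, and C3 by a single bond to C7. C7 bears the carbonyl oxygen O2 and the benzene ring, which carries fluorine para to C7. O2 has no silicon on it. In the product Si5 is bonded to O2, O2 is joined by a single bond to C7, C7 by a double bond to C3, and C1 and O9 make up an aldehyde group. The two oxygens are linked through the chain of C7, C3 and C1, and the silyl group moves from one oxygen to the other. Along that chain, C7-C3 rises to a double bond and C1-O9 rises to a double bond; O2-C7 drops to a single bond and C3-C1 drops to a single bond. The benzene ring and its fluorine are drawn alike on both sides.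

The drawn structures leave open how high the barrier is, where on the path the transition state lies and how far the bond changes have come there. For the energies, what follows is electronic energy at B3LYP-D3(BJ)/def2-SVP in the gas phase wherever nothing else is named, with each barrier counted from the minimum at the reactant end of the path. For the bonds, by bond order is meant the Wiberg bond order in the IAO basis, by charge the IAO charge. The atom to watch along the path is Si5, with its distances to O2 and O9. At 26% of the stretch of the path in which the bonds change the electronic energy at B3LYP-D3(BJ)/def2-SVP in the gas phase is 1.4 kcal/mol above the minimum at the reactant end of the path, with O2-Si5 at 2.13 Å (bond order 0.26), O9-Si5 at 1.77 Å (0.64). Where does the transition state lie on this path? The transition state lies at 58% of the stretch of the path in which the bonds change. How far have the bond changes come there? Judged by how far the bond changes have come at the transition state, 50% on average (under 40% early, over 60% late), the transition state is central; the per cent of the stretch says where it lies on the way, which is another measure. The path has a single stage. How high is the barrier? The calculation gives a barrier of 5.4 kcal/mol at B3LYP-D3(BJ)/def2-SVP in the gas phase, in electronic energy, above the minimum at the reactant end of the path, and beside it stands a barrier of 5.7 kcal/mol at ωB97M-V/def2-TZVP//B3LYP-D3(BJ)/def2-SVP in the gas phase, in electronic energy, above the minimum at the reactant end of the path. Past the saddle point, the atoms to look at are again Si5, O2 and O9. At 75% of the stretch of the path in which the bonds change the electronic energy at B3LYP-D3(BJ)/def2-SVP in the gas phase is 3.2 kcal/mol above the minimum at the reactant end of the path, with O2-Si5 at 1.82 Å (bond order 0.58), O9-Si5 at 2.00 Å (0.35). The path goes on beyond the point at 75% of that stretch: the energy there is still 2.2 kcal/mol above the minimum at the product end of the path. The two ends of the path differ by a 1.0 kcal/mol reaction energy at B3LYP-D3(BJ)/def2-SVP in the gas phase, in electronic energy, between the minima at the two ends of the path.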